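As drawn, the trimethylsilyl member is `C[Si](C)(C)/[CH:4]=[CH:9]\[CH:8]=[CH:1]/[CH:6]=[CH2:7]>>C[Si](C)(C)[C@@H:4]1[CH2:7][CH:6]=[CH:1][CH:8]=[CH:9]1` and the chloro member is `Cl/[CH:4]=[CH:9]\[CH:8]=[CH:1]/[CH:6]=[CH2:7]>>Cl[C@@H:4]1[CH2:7][CH:6]=[CH:1][CH:8]=[CH:9]1`. Taken from left to right as drawn, the one reaction is a 6 pi electrocyclic ring closure and so is the other.

One group is changed between the two structures: the substituent on C4, a trimethylsilyl group in the trimethylsilyl member and a chlorine atom in the chloro member. On the left-hand side of each reaction stands an open chain of six carbon atoms, running C4, C9, C8, C1, C6, C7, with double bonds alternating along it and a methylene end at C7. On the right-hand side stands a six-membered ring built from those same carbon atoms, with C7 as a ring methylene. The bond changes are the same in both reactions. C7-C4 forms and closes the ring; the left-hand side has no bond between these two atoms. C6-C1 and C8-C9 each rise to a double bond. C7-C6, C1-C8 and C9-C4 each drop to a single bond, so the three double bonds of the chain are gone and two new ones stand in the ring. The changed group sits directly on C4, an atom whose bonds change, on both sides. On the left-hand side C4 is the other chain end, doubly bonded to C9 and carrying the group. On the right-hand side C4 is a saturated ring carbon, bonded to C7 and C9, and it carries the group and one hydrogen.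

Either member's reaction energy is a difference between the reactant and the product, each at its lowest located minimum: right-hand side less left-hand side; the reaction energies compared are electronic ones, for the gas phase; two reaction energies within 1.0 kcal/mol of each other are too close to call; otherwise the more negative one is named as the lower; the same structures, those optimised at B3LYP-D3(BJ)/def2-SVP, are used at both levels. At B3LYP-D3(BJ)/def2-SVP the reaction energy of the trimethylsilyl member is -16.8 kcal/mol and that of the chloro member -17.2 kcal/mol: too close to call, the difference being 0.4 kcal/mol. At B3LYP-D3(BJ)/def2-TZVP, -13.3 kcal/mol is computed as the reaction energy of the trimethylsilyl member, -15.0 kcal/mol as that of the chloro member; the two differ by 1.7 kcal/mol, with the chloro member the lower. Run the chloro member's reaction forwards and the trimethylsilyl member's backwards, on paper: the energy of that exchange is the chloro member's reaction energy less the trimethylsilyl member's. The shifts from B3LYP-D3(BJ)/def2-SVP to B3LYP-D3(BJ)/def2-TZVP are +3.5 kcal/mol (the trimethylsilyl member) and +2.2 kcal/mol (the chloro member); with its sign, the difference is -0.4 kcal/mol before and -1.7 kcal/mol after the change, 1.3 kcal/mol apart. For this class the count runs over 108 pairs, which draw on 88 reactions: by size, reaction energies shift by 3.0 kcal/mol in the median and differences change by 0.5 kcal/mol; eight in ten differences change by no more than 0.8 kcal/mol; ranking is possible at B3LYP-D3(BJ)/def2-SVP for 81 pairs: at B3LYP-D3(BJ)/def2-TZVP the ranking comes out the same in 63, opposite in none, too close to call in 18; this pair was itself counted. On a further pair from this class, estimate the difference at B3LYP-D3(BJ)/def2-TZVP by the one at B3LYP-D3(BJ)/def2-SVP; eight times out of ten the two lie within 0.8 kcal/mol; of the 81 ranked pairs the ranking survives in 63; for a single reaction energy the median shift is 3.0 kcal/mol, two times the difference's 0.5 kcal/mol or more; the 0.8 kcal/mol reflects how the differences scatter, not how accurate either level is. This pair: a change of 1.3 kcal/mol in the difference, outside the 0.8 kcal/mol that covers eight pairs in ten; and a ranking is possible at B3LYP-D3(BJ)/def2-TZVP (the chloro member lower) but not at B3LYP-D3(BJ)/def2-SVP.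

How often such an estimate holds was counted on some computed cases of the class; for further cases it may hold less often.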